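Look first at what hangs on the reacting atoms. The diene `C/[CH:7]=[CH:4]/[CH:2]=[CH2:1]` has a methyl group on C7 at one end and a bare methylene end at C1, with C4 and C2 between them. The aldehyde `Fc1cc(F)cc([CH:8]=[O:3])c1` has a ring with two fluorines on the carbonyl carbon C8, and its oxygen O3 carries nothing else.

Put the two together and a six-membered ring holding one oxygen closes, but the partners can line up in two ways. One way is drawn as `C/[CH:7]=[CH:4]/[CH:2]=[CH2:1].Fc1cc(F)cc([CH:8]=[O:3])c1>>C[C@H:7]1[CH:4]=[CH:2][CH2:1][C@@H:8](c2cc(F)cc(F)c2)[O:3]1`. Here C1-C8 forms and C7-O3 forms, and this is the meta way: the methyl carbon and the aryl carbon both end up on the ring oxygen. The other way is drawn as `C/[CH:7]=[CH:4]/[CH:2]=[CH2:1].Fc1cc(F)cc([CH:8]=[O:3])c1>>C[C@H:7]1[CH:4]=[CH:2][CH2:1][O:3][C@H:8]1c1cc(F)cc(F)c1`. Here C7-C8 forms and C1-O3 forms, and this is the ortho way: the methyl carbon and the aryl carbon end up as ring neighbours. In the drawn products of both ways, C2-C4 rises to a double bond, C1-C2 and C4-C7 drop to single bonds, and C8-O3 drops to a single bond.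

Each way also goes by two names, endo and exo, with the same bonds made under either name. The endo meta path ends at `C[C@H:7]1[CH:4]=[CH:2][CH2:1][C@@H:8](c2cc(F)cc(F)c2)[O:3]1`, the exo meta path at `C[C@@H:7]1[CH:4]=[CH:2][CH2:1][C@@H:8](c2cc(F)cc(F)c2)[O:3]1`, the endo ortho path at `C[C@H:7]1[CH:4]=[CH:2][CH2:1][O:3][C@H:8]1c1cc(F)cc(F)c1` and the exo ortho path at `C[C@@H:7]1[CH:4]=[CH:2][CH2:1][O:3][C@H:8]1c1cc(F)cc(F)c1`. Within each pair, the drawn products differ in the configuration at C7.

From the structures the forecaster reasoned that the methyl on C7 would push electron density to C1 and make it the most nucleophilic carbon of the diene. The forecaster reasoned that C8 would be the strongest electrophilic centre and that the meta paths would match it with C1. The forecaster thought that the ortho paths would place two substituents on the neighbouring atoms C7 and C8 and would leave the carbon-oxygen bond to close at C1 with no methyl to help. The forecaster reasoned that both meta paths would have barriers well below both ortho paths. The forecaster expected that an attractive contact between the aryl ring and the diene would put endo slightly below exo for each regiochemistry.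

For the energies, energies are given in electronic energy at ωB97M-V/def2-TZVP//B3LYP-D3(BJ)/def2-SVP in the gas phase and a barrier is counted from the separated molecules, unless something else is named. The blind forecast that the barriers would rise in the order the endo meta path, the exo meta path, the endo ortho path and the exo ortho path holds: in rising order of the barrier in electronic energy above the separated molecules at ωB97M-V/def2-TZVP//B3LYP-D3(BJ)/def2-SVP in the gas phase: the endo meta path, 20.6 kcal/mol; the exo meta path, 22.4 kcal/mol; the endo ortho path, 24.1 kcal/mol; the exo ortho path, 26.6 kcal/mol.

Now to the four saddle points, where the reacting atoms form a ring of six atoms on every path. For how far the bonds have come, bond orders are Wiberg bond orders in the IAO basis, at B3LYP-D3(BJ)/def2-SVP.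

Begin with the meta pair. One saddle point has C1-C8 at 2.05 Å and C7-O3 at 2.01 Å at the transition state of the endo meta path, with a synchronicity of 0.90 at the transition state of the endo meta path. On average the two forming bonds stand at 44% of their change in bond order at the transition state of the endo meta path. Its exo partner has C1-C8 at 2.08 Å and C7-O3 at 1.99 Å at the transition state of the exo meta path, with a synchronicity of 0.91 at the transition state of the exo meta path. On average the two forming bonds stand at 43% of their change in bond order at the transition state of the exo meta path.

The ortho pair brings C7-C8 and C1-O3 into play. Here the calculation has C7-C8 at 2.12 Å and C1-O3 at 1.92 Å at the transition state of the endo ortho path, with a synchronicity of 0.99 at the transition state of the endo ortho path. On average the two forming bonds stand at 45% of their change in bond order at the transition state of the endo ortho path, and C1-O3 and C7-C8 are about equally far along at the transition state of the endo ortho path. Its exo partner comes with C7-C8 at 2.18 Å and C1-O3 at 1.90 Å at the transition state of the exo ortho path, and with a synchronicity of 0.95 at the transition state of the exo ortho path. On average the two forming bonds stand at 44% of their change in bond order at the transition state of the exo ortho path, and at the transition state of the exo ortho path, C1-O3 and C7-C8 are about equally far along. The transition state is central in all four paths.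

Setting the two meta paths side by side, the endo meta path is favoured over the exo meta path, of the paths computed. In numbers, the barrier in electronic energy above the separated molecules at ωB97M-V/def2-TZVP//B3LYP-D3(BJ)/def2-SVP in the gas phase of the endo meta path lies 1.8 kcal/mol below that of the exo meta path. Across the fork, the barrier in electronic energy above the separated molecules at ωB97M-V/def2-TZVP//B3LYP-D3(BJ)/def2-SVP in the gas phase of the endo meta path lies 3.5 kcal/mol below that of the endo ortho path. The two corners of the fork that differ in both names stand apart as well: the barrier in electronic energy above the separated molecules at ωB97M-V/def2-TZVP//B3LYP-D3(BJ)/def2-SVP in the gas phase of the exo ortho path lies 6.0 kcal/mol above that of the endo meta path. The four paths span a range of 6.0 kcal/mol between the lowest and the highest value of the barrier in electronic energy above the separated molecules at ωB97M-V/def2-TZVP//B3LYP-D3(BJ)/def2-SVP in the gas phase in the series.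

Next come the products. In rising order of the reaction energy in electronic energy between the separate, relaxed molecules of the two sides at ωB97M-V/def2-TZVP//B3LYP-D3(BJ)/def2-SVP in the gas phase: the endo meta path, -27.0 kcal/mol; the exo meta path, -25.9 kcal/mol; the endo ortho path, -24.5 kcal/mol, and the exo ortho path, -24.4 kcal/mol, about the same.

Does the reaction energy go along with the barrier here?

Among the four paths, in every pair that differs in both, the lower barrier in electronic energy above the separated molecules at ωB97M-V/def2-TZVP//B3LYP-D3(BJ)/def2-SVP in the gas phase goes with the lower reaction energy between the separate, relaxed molecules of the two sides; in one further pair the barrier differs though the reaction energy does not.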